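Which bonds have to go in `CC[n:8]1[n:1][c:4](-c2cccnc2)[o:6][c:5]1=O>>CC[N-:8][N+:1]#[C:4]c1cccnc1.O=[C:5]=[O:6]`? Two of them break, C4-O6 and N8-C5, and both belong to the five-membered ring. That ring runs N8, N1, C4, O6, C5, with the ethyl group on N8, the pyridine ring on C4 and a carbonyl oxygen outside the ring on C5. C5 and O6 depart with that carbonyl oxygen as `O=[C:5]=[O:6]`, in which C5-O6 rises to a double bond. The other product is `CC[N-:8][N+:1]#[C:4]c1cccnc1`, with a formal negative charge on N8, a formal positive charge on N1 and C4-N1 drawn as a triple bond.

The step drawn here, read from left to right, is a loss of carbon dioxide from a 1,3,4-oxadiazol-2(3H)-one to a nitrile imine.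

What has to be known before a barrier for this step means anything? Which kind of energy is meant, at which level, in which medium, and counted from which starting point? The level here is ωB97M-V/def2-TZVP//B3LYP-D3(BJ)/def2-SVP in the gas phase and the kind of energy electronic energy, save where another is named; a barrier is measured from the reactant at its lowest located minimum. On that footing the step faces a 60.9 kcal/mol barrier at ωB97M-V/def2-TZVP//B3LYP-D3(BJ)/def2-SVP in the gas phase, in electronic energy, above the reactant at its lowest located minimum.

Where else can the count start? The path has a minimum at its reactant end, and that minimum is a starting point of its own. Counted from there, the step faces a 60.9 kcal/mol barrier at ωB97M-V/def2-TZVP//B3LYP-D3(BJ)/def2-SVP in the gas phase, in electronic energy, above the minimum at the reactant end of the path.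

A careful reader asks about the method next. What does the barrier read when the structures stay as they are and the energy alone is taken from another method? Level after level on the same structures (the saddle point and the minima on both sides, from B3LYP-D3(BJ)/def2-SVP), the barrier in electronic energy above the reactant at its lowest located minimum in the gas phase reads 54.5 kcal/mol at B3LYP-D3(BJ)/def2-SVP, 55.2 kcal/mol at B3LYP/6-31G(d), 62.7 kcal/mol at M06-2X/6-31G(d), 59.7 kcal/mol at ωB97X-D/def2-TZVP and 60.9 kcal/mol at ωB97M-V/def2-TZVP.

Each of these values can be held against the level that produced the geometries, and each gap deserves a look of its own. First, from B3LYP-D3(BJ)/def2-SVP to B3LYP/6-31G(d)//B3LYP-D3(BJ)/def2-SVP the barrier, counted from the reactant at its lowest located minimum, moves by 0.7 kcal/mol, which counts as about the same; both barriers are in electronic energy in the gas phase. Next, from B3LYP-D3(BJ)/def2-SVP to M06-2X/6-31G(d)//B3LYP-D3(BJ)/def2-SVP the barrier, counted from the reactant at its lowest located minimum, rises by 8.2 kcal/mol; both barriers are in electronic energy in the gas phase. Then, from B3LYP-D3(BJ)/def2-SVP to ωB97X-D/def2-TZVP//B3LYP-D3(BJ)/def2-SVP the barrier, counted from the reactant at its lowest located minimum, rises by 5.2 kcal/mol; both barriers are in electronic energy in the gas phase.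

One question remains: where does the step lead?

The path has a reaction energy of 42.2 kcal/mol at B3LYP-D3(BJ)/def2-SVP in the gas phase, in electronic energy, between the minima at the two ends of the path.

It also has a reaction energy of 48.4 kcal/mol at ωB97M-V/def2-TZVP//B3LYP-D3(BJ)/def2-SVP in the gas phase, in electronic energy, between the minima at the two ends of the path.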